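`[N-:1]=[N+:8]=[O:7].C[C:4](C)=[CH:6][N+](=O)[O-]`

What does putting a nitro group on C6, in place of a methoxymethyl group, do to the addition of nitrous oxide across the double bond?

Start with what the drawing tells you. The nitro member reacts as `[N-:1]=[N+:8]=[O:7].C[C:4](C)=[CH:6][N+](=O)[O-]>>C[C:4]1(C)[N:1]=[N:8][O:7][C@@H:6]1[N+](=O)[O-]`, and the methoxymethyl member as `[N-:1]=[N+:8]=[O:7].COC[CH:6]=[C:4](C)C>>COC[C@@H:6]1[O:7][N:8]=[N:1][C:4]1(C)C`. In both alkenes C4 carries two methyl groups, and C6 carries one hydrogen and the group that varies. Nitrous oxide, `[N-:1]=[N+:8]=[O:7]`, brings its terminal nitrogen N1 and its oxygen O7 to the two alkene carbons. Two bonds form: O7-C6 and N1-C4. The closed product is a ring of five atoms, with C4, N1, N8, O7 and C6 in turn. So the one change stands directly on C6, an atom that gains a bond.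

What might a chemist make of that before any calculation? The forecaster reasoned that the nitro group would pull electron density out of the double bond and leave C4 as its electron-poor end. It expected the methoxymethyl group to behave as a plain alkyl group and leave the alkene unpolarized. The forecaster thought that N1 would then bond to C4 with O7 trailing, and that negative charge would gather next to the nitro group. The forecaster concluded that this match between dipole and alkene should give the nitro member the lower barrier, and it guessed a size for the gap.

The level is ωB97M-V/def2-TZVP//B3LYP-D3(BJ)/def2-SVP in the gas phase, the energies are given in electronic energy and a barrier is counted from the separated molecules, unless something else is named. On the direction of the effect, the blind forecast that the nitro member would have the lower barrier does not hold: the barrier in electronic energy above the separated molecules at ωB97M-V/def2-TZVP//B3LYP-D3(BJ)/def2-SVP in the gas phase for the nitro member, 33.5 kcal/mol, is higher than that for the methoxymethyl member, 29.3 kcal/mol. The blind forecast of 3.0 kcal/mol for the gap by which the nitro member would lie below the other, both barriers taken in electronic energy above the separated molecules at ωB97M-V/def2-TZVP//B3LYP-D3(BJ)/def2-SVP in the gas phase, came out 7.2 kcal/mol too large. In the calculation, the barrier in electronic energy above the separated molecules at ωB97M-V/def2-TZVP//B3LYP-D3(BJ)/def2-SVP in the gas phase of the nitro member lies 4.2 kcal/mol above that of the methoxymethyl member.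

Now look at each transition state, one bond at a time. The varied group stands on C6. The bond to ask about next is O7-C6. In the optimised structures, O7-C6 at the transition state of the methoxymethyl member, 2.09 Å, is longer than that bond at the transition state of the nitro member, 2.03 Å. The other new bond, N1-C4, closes at the alkene carbon with the two methyl groups. There, N1-C4 at the transition state of the methoxymethyl member, 2.03 Å, is longer than that bond at the transition state of the nitro member, 1.95 Å.

Next comes a second measure of those two bonds, and by bond order is meant the Wiberg bond order in the IAO basis, at B3LYP-D3(BJ)/def2-SVP. In those terms, the two members are about the same in the share of its change in bond order that O7-C6 has made and the share of its change in bond order that N1-C4 has made, all at the transition state. At the end of the step stands the closed ring, and there the reaction energy in electronic energy between the separate, relaxed molecules of the two sides at ωB97M-V/def2-TZVP//B3LYP-D3(BJ)/def2-SVP in the gas phase for the nitro member, -13.3 kcal/mol, is higher than that for the methoxymethyl member, -15.4 kcal/mol. You can also compare the two barriers a second way: the barrier in electronic energy above the separated molecules at B3LYP-D3(BJ)/def2-SVP in the gas phase for the methoxymethyl member, 23.5 kcal/mol, is lower than that for the nitro member, 29.1 kcal/mol.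

How does the N1-C4 distance at the transition state go along with the barrier in this pair?

In this pair the lower barrier in electronic energy above the separated molecules at ωB97M-V/def2-TZVP//B3LYP-D3(BJ)/def2-SVP in the gas phase goes with the longer N1-C4 distance at the transition state.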